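`CC(=O)[c:2]1[cH:5][cH:10][c:13]([O:9][CH2:12]/[CH:1]=[CH:3]/C)[cH:11][cH:6]1`

In the drawn reactant, O9 joins the ring carbon C13 to the chain carbon C12. The chain runs on through C1 to C3, which carries a methyl group, and C1-C3 is its double bond. C10 is a ring carbon next to C13 and bears one hydrogen. The acetyl group stands on C2, opposite C13 across the ring. The reaction as drawn is `CC(=O)[c:2]1[cH:5][cH:10][c:13]([O:9][CH2:12]/[CH:1]=[CH:3]/C)[cH:11][cH:6]1>>CC(=O)[C:2]1=[CH:5][C@H:10]([C@@H:3](C)[CH:1]=[CH2:12])[C:13](=[O:9])[CH:11]=[CH:6]1`. The step drawn here, read from left to right, is a Claisen-type [3,3]-sigmatropic rearrangement of an allyl vinyl or allyl aryl ether, sulfide or amine. C10-C3 forms and O9-C12 breaks. C13-O9 rises to a double bond, C12-C1 rises to a double bond, and C1-C3 drops to a single bond. In the drawn product, C10 bears one hydrogen and the new bond to C3, and C13 is a carbonyl carbon.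

From these structures the forecaster reasoned that the ring would give up its aromatic character on the way to the dienone. It reasoned that this loss would keep the barrier up. The forecaster thought that the acetyl group on C2 would add slightly to the barrier. The forecaster reasoned that C10 would resist pyramidalising until the chain had loosened from O9. It concluded that O9-C12 would change before C10-C3. A step close to thermoneutral should place the transition state roughly midway. The forecaster expected a single stage with no intermediate.

For the calculation, energies are given in electronic energy at B3LYP-D3(BJ)/def2-SVP in the gas phase and a barrier is counted from the minimum at the reactant end of the path, unless something else is named. In the same calculation, the charges are IAO charges and the bond orders are of Wiberg's kind, in the IAO basis. The two bonds to read along the path are C10-C3 and O9-C12. 4% of the way along the stretch of the path in which the bonds change, the electronic energy at B3LYP-D3(BJ)/def2-SVP in the gas phase lies 13.7 kcal/mol above the minimum at the reactant end of the path; C10-C3 measures 2.66 Å (bond order 0.04), O9-C12 measures 1.54 Å (0.84).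

Where does the transition state lie? The transition state lies at 57% of the stretch of the path in which the bonds change. The climb to this saddle point amounts to a barrier of 40.3 kcal/mol at ωB97M-V/def2-TZVP//B3LYP-D3(BJ)/def2-SVP in the gas phase, in electronic energy, above the minimum at the reactant end of the path. On the path itself the climb is a barrier of 34.4 kcal/mol at B3LYP-D3(BJ)/def2-SVP in the gas phase, in electronic energy, above the minimum at the reactant end of the path. The blind forecast of 32.0 kcal/mol for the barrier in electronic energy above the minimum at the reactant end of the path at B3LYP-D3(BJ)/def2-SVP in the gas phase came out 2.4 kcal/mol too low. At the saddle point the six atoms O9, C13, C10, C3, C1 and C12 form a ring in the chair shape. For the position of this saddle point, the blind forecast that the transition state would be central holds: at the transition state the two forming and breaking bonds stand, on average, at 58% of their change in bond order; under 40% counts as early and over 60% as late, so it is central; the per cent of the stretch measures something else, the place on the way.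

Do C10-C3 and O9-C12 change together or one after the other? The blind forecast that O9-C12 would change before C10-C3 along the path holds: along the path C10-C3 lags behind O9-C12. In terms of the stretch, O9-C12 has made half of its change by 35% of the stretch of the path in which the bonds change, and C10-C3 has made half of its change by 66% of that stretch. The blind forecast that the path would run in one stage holds: the path runs in one stage.

On the other side of the saddle point, look again at C10-C3 and O9-C12. 98% of the way along the stretch of the path in which the bonds change, the electronic energy at B3LYP-D3(BJ)/def2-SVP in the gas phase lies 23.4 kcal/mol above the minimum at the reactant end of the path; C10-C3 measures 1.68 Å (bond order 0.83), O9-C12 measures 2.58 Å (0.03). At 98% of that stretch the path is not yet at its end: the energy there lies 5.5 kcal/mol above the minimum at the product end of the path. The step has a 17.9 kcal/mol reaction energy at B3LYP-D3(BJ)/def2-SVP in the gas phase, in electronic energy, between the minima at the two ends of the path. At this level the step is further uphill than the forecaster's guess of close to thermoneutral.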